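Start with what you can read off the drawing. Here is the first reaction: `O=[N+]([O-])c1cccc([N:8]=[N+:2]=[N-:9])c1.C/[CH:7]=[CH:5]\C=O>>C[C@H:7]1[N:9]=[N:2][N:8](c2cccc([N+](=O)[O-])c2)[C@H:5]1C=O`. Here is the second: `C[Si](C)(C)[N:8]=[N+:2]=[N-:9].C/[CH:7]=[CH:5]\C=O>>C[Si](C)(C)[N:8]1[N:2]=[N:9][C@@H:7](C)[C@H:5]1C=O`. What do you see around the reacting atoms? Both use `C/[CH:7]=[CH:5]\C=O`, with the aldehyde group on C5 and the methyl group on C7. On the azide, N8 carries the group that varies, N2 is the central nitrogen and N9 is the terminal nitrogen. Two bonds form, N8-C5 and N9-C7, while C5-C7 and N8-N2 each drop to a single bond. The product holds a ring of five atoms.

What has been changed? One group, standing directly on N8, an atom that takes on a new bond: 3-nitrophenyl in one member, trimethylsilyl in the other.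

What would you expect from these structures alone? The forecaster reasoned that the aldehyde would leave the alkene short of electrons. It argued that the azide would react through its filled orbital, but it mistook N9 for the nucleophilic end, which in an azide is the substituted nitrogen, N8. The nitro group should pull density through the ring out of the azide, and, on the forecaster's premise, that should weaken N9 as a donor. Part of the conjugation between ring and azide would also be lost on the way to the transition state. The trimethylsilyl group should do the opposite and push density into the azide. The forecaster concluded that the trimethylsilyl member would have the lower barrier, and it guessed a definite size for the gap.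

Unless something else is named, an energy here is an electronic energy at ωB97M-V/def2-TZVP on geometries from B3LYP-D3(BJ)/def2-SVP in the gas phase and a barrier is counted from the separated molecules. Now the two barriers: the blind forecast that the trimethylsilyl member would have the lower barrier does not hold: the barrier in electronic energy above the separated molecules at ωB97M-V/def2-TZVP//B3LYP-D3(BJ)/def2-SVP in the gas phase for the trimethylsilyl member, 20.2 kcal/mol, is higher than that for the 3-nitrophenyl member, 18.9 kcal/mol. The blind forecast of 2.5 kcal/mol for the gap by which the trimethylsilyl member would lie below the other, both barriers taken in electronic energy above the separated molecules at ωB97M-V/def2-TZVP//B3LYP-D3(BJ)/def2-SVP in the gas phase, came out 3.8 kcal/mol too large. So what did the change on N8 do? The barrier in electronic energy above the separated molecules at ωB97M-V/def2-TZVP//B3LYP-D3(BJ)/def2-SVP in the gas phase of the 3-nitrophenyl member lies 1.3 kcal/mol below that of the trimethylsilyl member.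

Now step inside each transition state. Each has the reacting atoms in a ring of five atoms, with the carbonyl group on C5 s-trans. The bond orders are of Wiberg's kind, in the IAO basis, at B3LYP-D3(BJ)/def2-SVP. How far has N8-C5 come, the bond that starts at the varied group's nitrogen, and how far N9-C7, at the other end of the azide? Set side by side, the two members are about the same in the mean share of their change in bond order that the two forming bonds have made, the share of its change in bond order that N8-C5 has made, the share of its change in bond order that N9-C7 has made and the synchronicity, all at the transition state.

Where does the step end? The reaction energy in electronic energy between the separate, relaxed molecules of the two sides at ωB97M-V/def2-TZVP//B3LYP-D3(BJ)/def2-SVP in the gas phase for the trimethylsilyl member, -22.7 kcal/mol, is higher than that for the 3-nitrophenyl member, -28.8 kcal/mol.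

Finally, you can compare a second pair of barriers. The 3-nitrophenyl member shows a barrier of 13.4 kcal/mol in electronic energy above the separated molecules at B3LYP-D3(BJ)/def2-SVP in the gas phase for the 3-nitrophenyl member. The trimethylsilyl member shows a barrier of 14.4 kcal/mol in electronic energy above the separated molecules at B3LYP-D3(BJ)/def2-SVP in the gas phase for the trimethylsilyl member.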